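`O=c1c(coc2c1cccc2)C[S:8][C:4]([N:3]1[CH2:1][CH2:7][N:5]([CH2:9][CH2:2]1)[CH:6](c1ccc(F)cc1)c1ccc(cc1)F)=S`

A: The part that moves is the ring C2-C9-N5-C7-C1-N3, with a bond from N3 back to C2. Here is the whole molecule: `O=c1c(coc2c1cccc2)C[S:8][C:4]([N:3]1[CH2:1][CH2:7][N:5]([CH2:9][CH2:2]1)[CH:6](c1ccc(F)cc1)c1ccc(cc1)F)=S`

B: I read C1, C7, C9 and C2 as methylene carbons, with N3 and N5 facing each other across the ring. N3 carries C4, which holds a doubly bonded sulfur and a single bond to S8. From S8 a methylene leads to the pyranone ring of a chromone.

A: On the other side, N5 carries C6, a methine bearing two fluorophenyl rings, each with its fluorine para to C6.

B: And what does this ring do?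

A: The motion is a piperazine ring leaving its chair.

B: Where do the geometries and energies come from?

A: The source of both geometries and energies is a neural network potential, OrbMol v2.

B: The drawing leaves the shape open. Where does C6 sit on N5 at the start, and which form does the ring reach?

A: C6 on N5 is equatorial in the starting chair. A chair lies at the start and a twist-boat at the end.

B: Does the geometry at N5 change along the way, and how far does the ring pucker?

A: At the saddle point the total of the bond angles around N5 comes to 331°; it is about 330° in the chair and about 335° in the twist-boat. At the saddle point the total pucker of the ring comes to 0.65 Å; it is 0.57 Å in the chair and 0.77 Å in the twist-boat.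

B: What about the bond joining the ring to the thiocarbonyl group? Does it turn during the motion?

A: The twist about C4-N3 (zero when flat) is about 5° at the transition state.

B: What stands behind the method you used?

A: The potential approximates ωB97M-V in def2-TZVPD.

B: Now the energies. What does it cost the ring to leave the chair?

A: Numbers mean gas-phase electronic energy, measured from the starting form. The path climbs to a saddle point 5.8 kcal/mol above the start. The barrier comes from a single initial conformer.

B: And where does the step end?

A: Counted from the start, the final form is 4.0 kcal/mol higher. The twist-boat sits behind a return barrier of 1.8 kcal/mol.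

B: Where does this walk stop?

A: The opposite chair lies beyond this step and was not computed.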